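Start with what sits on the reacting atoms in `C=CCN1C(=O)[CH:10]=[CH:4]C1=O.C[C:9](=[O:2])[O:5][OH:3]>>C=CCN1C(=O)[C@H:10]2[C@@H:4](C1=O)[O:3]2.C[C:9]([OH:2])=[O:5]`. C10 and C4 share a double bond, each carries one hydrogen, and each has a ring carbonyl group next to it. Those two carbonyl groups flank a ring nitrogen, which bears a chain ending in a second double bond. On the other partner, O3 carries H3 and is bonded to O5. O5 sits on C9, and C9 holds a double bond to O2 and a methyl group.

As drawn, from left to right, this step is an epoxidation of an alkene by a peracid (the Prilezhaev reaction).

Now read the changes off the two sides. C10-O3 and C4-O3 form, so O3 bridges C10 and C4, and C10-C4 drops to a single bond. O3-O5 breaks and O3-H3 breaks, while H3-O2 forms. Around C9, C9-O2 drops to a single bond and O5-C9 rises to a double bond.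

What would you expect from these structures? The forecaster expected a single transition state, with O3 passing to both alkene carbons as H3 moved to O2, so the path should run in one stage. The forecaster reasoned that the two ring carbonyl groups would pull electron density out of the double bond and leave a poor nucleophile for the peroxide oxygen. It reasoned that the barrier should therefore lie above that of a simple alkene. The forecaster expected C10-O3 to change before H3-O2, with H3 staying on O3 until the oxygen transfer had advanced. A deactivated alkene should give a later transition state than an electron-rich one, and the forecaster judged it central.

Now to the calculation: energies are given in electronic energy at B3LYP-D3(BJ)/def2-SVP in the gas phase and a barrier is counted from the complex of the two partners, unless something else is named. Throughout, by bond order is meant the Wiberg bond order in the IAO basis.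

Where does the transition state lie? The transition state comes at 47% of the stretch of the path in which the bonds change. Look at the bonds around O3 at that point. 47% of the way along the stretch of the path in which the bonds change, the electronic energy at B3LYP-D3(BJ)/def2-SVP in the gas phase lies 26.7 kcal/mol above the complex of the two partners; C10-O3 measures 1.98 Å (bond order 0.37), C4-O3 measures 1.99 Å (0.36), H3-O2 measures 1.46 Å (0.25), O3-H3 measures 1.06 Å (0.62), O3-O5 measures 1.88 Å (0.48).

How high is the climb? The calculation gives a barrier of 36.0 kcal/mol at ωB97M-V/def2-TZVP//B3LYP-D3(BJ)/def2-SVP in the gas phase, in electronic energy, above the complex of the two partners. The path's own profile has a barrier of 26.7 kcal/mol at B3LYP-D3(BJ)/def2-SVP in the gas phase, in electronic energy, above the complex of the two partners. The blind forecast of 28.0 kcal/mol for the barrier in electronic energy above the complex of the two partners at B3LYP-D3(BJ)/def2-SVP in the gas phase lies 1.3 kcal/mol over the calculated value and counts as a hit.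

The blind forecast that the transition state would be central does not hold: the several forming and breaking bonds have made 35% of their change in bond order at the transition state, on average: by that measure (under 40% early, over 60% late) it is early; where it lies on the way, in per cent of the stretch, is another measure.

As for the shape of the path, the blind forecast that the path would run in one stage holds: the path runs in one stage.

Now the sequence. The forecast that C10-O3 would change before H3-O2 along the path has the numbers leaning for it: the bond orders at the transition state put C10-O3 ahead, though not by enough on every measure for a firm call. Do C10-O3 and C4-O3 change together or one after the other? Along the path C10-O3 and C4-O3 change together. And the two bonds to H3? Along the path H3-O2 and O3-H3 change together. What of O3-O5 beside O3-H3? Along the path O3-O5 changes before O3-H3.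

Then take O3-O5 and H3-O2 once more. 96% of the way along the stretch of the path in which the bonds change, the electronic energy at B3LYP-D3(BJ)/def2-SVP in the gas phase lies 19.9 kcal/mol below the complex of the two partners; C10-O3 measures 1.56 Å (bond order 0.86), C4-O3 measures 1.57 Å (0.85), H3-O2 measures 0.99 Å (0.73), O3-H3 measures 1.63 Å (0.13), O3-O5 measures 2.28 Å (0.03). From the point at 96% of that stretch the energy has 20.0 kcal/mol yet to fall to the minimum at the product end of the path. The step comes out with a -39.9 kcal/mol reaction energy at B3LYP-D3(BJ)/def2-SVP in the gas phase, in electronic energy, between the minima at the two ends of the path.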